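A: The problem. Take the rearrangement `C[CH:1](C)[C@@H:3](N)[C:6](C)(C)[OH:2]>>C[CH:1](C)[C:6](C)(C)[C@@H:3](N)[OH:2]`. How high is the barrier, and where along the path does the transition state stand? For the convention, the level is ωB97M-V/def2-TZVP//B3LYP-D3(BJ)/def2-SVP in the gas phase and the energies are given in electronic energy, unless something else is named; a barrier is counted from the minimum at the reactant end of the path.

B: Begin with the drawing. What is attached where?

A: In the reactant C3 carries the amino group and the isopropyl carbon C1, and its neighbour C6 carries two methyl groups and the hydroxyl oxygen O2. In the product the two groups have changed places. So C3-C1 breaks and C6-O2 breaks, while C6-C1 forms and C3-O2 forms.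

B: Then C1, C3, O2 and C6 are the reacting atoms. What do they look like at the saddle point?

A: They form a ring of four atoms, and the optimised structure has 2.32 Å for C6-C1 and 2.24 Å for C3-O2 and 2.31 Å for C3-C1 and 2.11 Å for C6-O2 at the transition state.

B: How far has each bond changed there?

A: For the terms, charges are IAO charges and bond orders are Wiberg bond orders in the IAO basis, at B3LYP-D3(BJ)/def2-SVP. On the breaking side, the bond order of C3-C1 at the transition state, 0.25, and that of C6-O2, 0.25, are about the same. On the forming side, the bond order of C3-O2 at the transition state, 0.15, is smaller than that of C6-C1, 0.30.

B: Does the old pair run before the new pair?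

A: On the oxygen side, along the path C3-O2 lags behind C6-O2. On the carbon side, along the path C6-C1 lags behind C3-C1.

B: Is there a stop on the way?

A: The path runs in one stage.

B: And the position of the saddle point?

A: On average the four forming and breaking bonds stand at 49% of their change in bond order at the transition state, and the transition state is central.

B: Now the height.

A: The calculation gives a barrier of 98.7 kcal/mol in electronic energy above the minimum at the reactant end of the path at ωB97M-V/def2-TZVP//B3LYP-D3(BJ)/def2-SVP in the gas phase.

Answer: a barrier of 98.7 kcal/mol in electronic energy above the minimum at the reactant end of the path at ωB97M-V/def2-TZVP//B3LYP-D3(BJ)/def2-SVP in the gas phase; a central transition state.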